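Student: If someone looks only at the drawn structures of this ring fragmentation, how close can they come to the barrier and to the geometry of the transition state?

Start with what the forecaster could see, and what stayed hidden. It had the drawn reaction, `C[C:2]1(O)[NH:3][C:6](=O)N[NH:4]1>>[H]/[N:3]=[C:2](/C)O.O=[C:6]1N[NH:4]1`, the list of bonds that change, and the method and medium to be used. It had no energy, no length and no bond order from the calculation.

The structures themselves say this. The reactant `C[C:2]1(O)[NH:4]N[C:6](=O)[NH:3]1` is a ring of five atoms: C2, which carries a methyl group and a hydroxyl group, then N3, the carbonyl carbon C6, an unlabelled nitrogen, and N4, which closes the ring back to C2. In the step, N3-C6 breaks and C2-N4 breaks, while N4-C6 forms. C2-N3 rises to a double bond. Two molecules come out: the open-chain `[H]/[N:3]=[C:2](/C)O`, built from C2 and N3, and the three-membered ring `O=[C:6]1N[NH:4]1`, in which C6 is bonded to both of the neighbouring nitrogens. At the saddle point the reacting atoms C2, N3, C6 and N4 make up a ring of four atoms.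

Now the forecast. The forecaster reasoned that the small ring product, with its carbonyl carbon squeezed between two nitrogens, should be a costly thing to make. It reasoned that the starting ring should be a comfortable one, and that cutting N3-C6 would give up the conjugation of that nitrogen with the carbonyl group. The forecaster thought the hydroxyl group on C2 would pay back only part of this. The forecaster concluded that the step would run strongly against the energy gradient and that the barrier would be of the kind met when a ring splits in a single event to build a small ring. The forecaster inferred that the transition state should then look like the products. It expected N3-C6 to be stretched to the point of being largely gone, and it expected N4-C6 to stand close to an ordinary single bond, though still somewhat stretched.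

Now to the calculation, beginning with the geometry. The new bond is the natural place to start: the optimised saddle point has N4-C6 at 1.76 Å at the transition state, against N4-C6 at 1.40 Å at the product end of the path. The blind forecast of 1.70 Å for N4-C6 at the transition state came out 0.06 Å too short, which counts as a hit. The next bond to ask about is the one that C6 gives up. It starts as N3-C6 at 1.38 Å at the reactant end of the path, and the saddle point shows N3-C6 at 1.59 Å at the transition state. On this distance, the forecast of 2.10 Å for N3-C6 came out 0.51 Å too long. The third bond goes from C2-N4 at 1.48 Å at the reactant end of the path to C2-N4 at 2.39 Å at the transition state.

How far has each bond come? A word on the measures: charges are IAO charges and bond orders are Wiberg bond orders in the IAO basis, at B3LYP-D3(BJ)/def2-SVP. By these, C2-N4 has covered 88% of the way to its product bond order at the transition state, and N4-C6 has covered 52% of the way to its product bond order. For the remaining bond, N3-C6 has covered 37% of the way to its product bond order. The double bond in the making shows a C2-N3 bond order of 1.42. On average the three forming and breaking bonds stand at 59% of their change in bond order. As to where that places the saddle point along the path, the blind forecast that the transition state would be late does not hold: this is a central transition state.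

Finally the energies, and for these a convention: energies are given in electronic energy at M06-2X/def2-TZVP//B3LYP-D3(BJ)/def2-SVP in the gas phase, unless something else is named, and a barrier is counted from the minimum at the reactant end of the path. The two ends of the path are separated by a reaction energy of 49.4 kcal/mol in electronic energy between the minima at the two ends of the path at M06-2X/def2-TZVP//B3LYP-D3(BJ)/def2-SVP in the gas phase. The climb to the saddle point comes out as a barrier of 86.3 kcal/mol in electronic energy above the minimum at the reactant end of the path at M06-2X/def2-TZVP//B3LYP-D3(BJ)/def2-SVP in the gas phase. The blind forecast of 65.0 kcal/mol for the barrier in electronic energy above the minimum at the reactant end of the path at M06-2X/def2-TZVP//B3LYP-D3(BJ)/def2-SVP in the gas phase came out 21.3 kcal/mol too low.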